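In `C[C:3](C)=[C:1]=O.C[C:9]#[C:8]C#N>>C[C:3]1(C)[C:1](=O)[C:8](C#N)=[C:9]1C`, C3-C9 and C1-C8 have to be made, C3-C1 and C8-C9 have to give up bond order, and no bond is broken outright. As drawn, from left to right, this step is a [2+2] cycloaddition of a ketene with an alkyne to a cyclobutenone. The molecule on the left, `C[C:3](C)=[C:1]=O`, is a ketene carrying two methyl groups. Its cumulated double bonds run from C3 through C1 to the oxygen. C3 bears both methyl groups, and C1 bears nothing beyond its two double bonds. The partner, `C[C:9]#[C:8]C#N`, is an internal alkyne with C8 and C9 as its triply bonded pair. C9 bears a methyl group and C8 bears a cyano group, whose own triple bond to nitrogen stays as drawn in the product. None of the four reacting carbons carries a hydrogen. The drawing pairs the ends in one particular way: the dimethyl carbon C3 is joined to the methyl-bearing C9, and the central ketene carbon C1 is joined to the cyano-bearing C8. C3-C1 drops to a single bond, and the carbon-oxygen double bond at C1 stays. C8-C9 drops to a double bond. What is new in the product, `C[C:9]1=[C:8](C#N)[C:1](=O)[C:3]1(C)C`, is a four-membered carbon ring: C1 is now a ring ketone carbon, C3 is a ring carbon with four single bonds, and C8 and C9 are the two ends of the ring double bond. Gas phase, electronic energies, barriers from the separated molecules; the geometries come from B3LYP-D3(BJ)/def2-SVP. The barrier of this step: 26.4 kcal/mol at B3LYP-D3(BJ)/def2-SVP; 31.7 kcal/mol at ωB97M-V/def2-TZVP; the move, +5.3 kcal/mol. Of its class 70 steps are computed alike: for them that move has a median of +6.7 kcal/mol, and eight of ten lie between +5.8 kcal/mol and +8.1 kcal/mol: this step lies under the lower end of that span. The barrier at B3LYP-D3(BJ)/def2-SVP with the class's median added came within 1.4 kcal/mol of the barrier at ωB97M-V/def2-TZVP in eight of ten or more of these steps: allow for as much on a next step of the class. For this step the sum is 33.1 kcal/mol and the barrier at ωB97M-V/def2-TZVP 31.7 kcal/mol: 1.4 kcal/mol apart, within the allowance; the allowance is the longer of the span's two sides, so a step beyond the span's nearer end can still lie within the allowance; without the median added the miss is 5.3 kcal/mol; this step is itself among the 70 steps counted.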